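The forecaster could see the two structures and the list of bonds that change; it could see no energy, no length and no charge from the calculation. The step as drawn is `C=[CH:9]/[N+:2]([NH-:5])=[CH:3]/C>>C=[CH:9][NH:5]/[N:2]=[CH:3]\C`.

In the reactant a vinyl group stands on N2 through C9. N2 carries a formal positive charge and a double bond to C3, and its neighbour N5 carries a formal negative charge and one hydrogen. In the product the vinyl group stands on N5, and N2 is a neutral nitrogen doubly bonded to C3, with no formal charges left. So N5-C9 forms and C9-N2 breaks in the same step, while N2 and N5 stay bonded to each other.

What route across the nitrogen-nitrogen bond would the vinyl group take? The forecaster pictured a bridged transition state in which C9 would be partly bonded to both nitrogens at once.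

What would that cost? The forecaster reasoned that the double bond of the vinyl group could interact with N5 as the new bond formed. The forecaster argued that the negatively charged N5 should be a good nucleophile toward C9, and that the collapse of a charge-separated dipole into a neutral product should provide a large driving force. The forecaster judged that the geometric distortion and the partial breaking of a strong carbon-nitrogen bond would still make the shift demanding.

What would the saddle point look like? The forecaster reasoned that both distances to C9 would be stretched and similar, with C9-N2 the shorter of the two because the step should release energy. The forecaster concluded from the symmetric bridging that the transition state would be central.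

How high is the climb in the calculation? Unless something else is named, an energy here is an electronic energy at ωB97M-V/def2-TZVP on geometries from B3LYP-D3(BJ)/def2-SVP in the gas phase, and a barrier is counted from the minimum at the reactant end of the path. Keeping the structures of the saddle point and of the minima on both sides as B3LYP-D3(BJ)/def2-SVP gave them, the barrier in electronic energy above the minimum at the reactant end of the path in the gas phase is 49.1 kcal/mol at B3LYP-D3(BJ)/def2-SVP, 49.0 kcal/mol at M06-2X/def2-TZVP and 49.5 kcal/mol at ωB97M-V/def2-TZVP. The blind forecast of 32.0 kcal/mol for the barrier in electronic energy above the minimum at the reactant end of the path at ωB97M-V/def2-TZVP//B3LYP-D3(BJ)/def2-SVP in the gas phase was 17.5 kcal/mol too low. For the whole step, the calculation has a reaction energy of -24.1 kcal/mol in electronic energy between the minima at the two ends of the path at ωB97M-V/def2-TZVP//B3LYP-D3(BJ)/def2-SVP in the gas phase.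

How long are the two bonds to C9 at the saddle point? On the breaking side, the optimised structures give C9-N2 measuring 1.44 Å at the reactant end of the path and C9-N2 measuring 1.54 Å at the transition state. The forecast of 1.85 Å for C9-N2 was 0.31 Å too long. On the forming side, the path has N5-C9 measuring 1.40 Å at the product end of the path and N5-C9 measuring 1.74 Å at the transition state. The forecast of 1.95 Å for N5-C9 was 0.21 Å too long. Side by side, N5-C9 at the transition state, 1.74 Å, is longer than C9-N2, 1.54 Å.

Where does the charge stand? The charges are IAO charges and the bond orders are of Wiberg's kind, in the IAO basis, at B3LYP-D3(BJ)/def2-SVP. The calculation has a charge of -0.54 e on N5 at the reactant end of the path and a charge of -0.42 e on N5 at the transition state. For C9 it has a charge of -0.05 e on C9 at the reactant end of the path and a charge of 0.04 e on C9 at the transition state. For N2 it has a charge of 0.15 e on N2 at the reactant end of the path and a charge of -0.02 e on N2 at the transition state.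

How far have the bonds come at the saddle point? The optimised structure carries a bond order of 0.56 for N5-C9 and a bond order of 0.74 for C9-N2, with a bond order of 1.58 for C3-N2 beside them. N5-C9 stands at 47% of its change in bond order, and C9-N2 stands at 26% of its change in bond order. The two forming and breaking bonds have made 37% of their change in bond order on average, with a synchronicity of 0.70 at the transition state. At the transition state, N5-C9 is further along than C9-N2, and along the path the bonds change in one stage. The blind forecast that the transition state would be central does not hold: the saddle point is early.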